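What happens to the ring in this step, and what margin goes with its barrier?

Start with the groups on the reacting atoms, and read them off the drawing: `CCC[C:8]1(CCC)[N:1]=[N:5][CH2:2][S:4]1>>CCC[C-:8](CCC)[S+:4]=[CH2:2].[N:1]#[N:5]`.

As drawn, from left to right, this step is a loss of dinitrogen from a 2,5-dihydro-1,3,4-thiadiazole to a reactive thiocarbonyl ylide, which goes on to a thiirane in the Barton-Kellogg olefination.

The reactant is a five-membered ring: S4 links C8 and C2, C8 is bonded to N1, C2 is bonded to N5, and N1 and N5 are joined by a double bond. C8 carries two propyl chains. C2 is a methylene carbon with two hydrogens. Neither nitrogen carries a hydrogen. Two bonds break, C2-N5 and N1-C8, and each of them joins a ring carbon to a ring nitrogen. N1 and N5 leave as dinitrogen, where N5-N1 is a triple bond. The other product is an open chain of three heavy atoms with S4 in the middle. C2-S4 rises to a double bond there, and S4 bears a formal positive charge. C8 bears a formal negative charge, with the two propyl chains and S4 as its three neighbours. This chain is neutral as a whole, as the reactant is.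

One level serves throughout, B3LYP-D3(BJ)/def2-SVP, and the energies are electronic; a solvent model enters by single points alone, on the geometries optimised in the gas phase; as its zero a barrier has the reactant at its lowest located minimum. From a conductor-like polarizable continuum model of acetonitrile to the SMD (solvation model based on density) continuum model of acetonitrile this step's barrier goes from 31.5 kcal/mol to 32.7 kcal/mol: a change of +1.2 kcal/mol. Looking at all 33 counted steps of this class, the shift of the barrier has +0.9 kcal/mol as its median and +0.4 kcal/mol to +1.2 kcal/mol as the span of eight in ten; this step, itself counted, lies at the upper edge of that span. Turning to a further step of this class, the barrier in the conductor-like model of acetonitrile plus 0.9 kcal/mol serves as the estimate of the one in the SMD model of acetonitrile; the margin that goes with the estimate is 0.5 kcal/mol (so far does the span reach from its median); what the margin covers is the shift's spread among the counted steps, not a model's error; with 0.5 kcal/mol of margin on 0.9 kcal/mol, eight cases of ten share the sign of the shift, while its size runs from +0.4 kcal/mol to +1.2 kcal/mol. On the present step 31.5 kcal/mol plus 0.9 kcal/mol comes out at 32.4 kcal/mol; in the SMD model of acetonitrile the calculation finds 32.7 kcal/mol, a distance of 0.3 kcal/mol, inside the margin; with nothing added the gap would be 1.2 kcal/mol.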